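`C[Si:3](C)(C)[CH2:9][C:1](Oc1ccccc1)=[O:8]`

Si3-O8 is the bond to be made and Si3-C9 the bond to be broken in `C[Si:3](C)(C)[CH2:9][C:1](Oc1ccccc1)=[O:8]>>C[Si:3](C)(C)[O:8][C:1](Oc1ccccc1)=[CH2:9]`. The step drawn here, read from left to right, is a 1,3-shift of a silyl group from carbon to oxygen.

What is the reactant? It is one neutral molecule, an ester of phenol. The carbonyl carbon C1 has three neighbours: O8, joined to it by a double bond, the oxygen of the phenoxy group, and the methylene carbon C9. C9 bears two hydrogens and links C1 to the silicon atom Si3. Si3 carries three methyl groups, and C9 is its fourth neighbour.

Which atoms carry the change? Four of them do, and in the reactant they form a chain that runs Si3, C9, C1, O8. The three methyl groups, the phenoxy oxygen and the phenyl ring stand unchanged on both sides of the arrow. No second molecule enters the step, and C9 keeps both of its hydrogens.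

What becomes of the bonds inside the chain? C9-C1, a single bond as drawn in the reactant, rises to a double bond. C1-O8, a double bond as drawn in the reactant, drops to a single bond. Both atom pairs stay connected.

What is new in the product? It is a neutral isomer of the reactant, and it holds the new Si3-O8 bond and the double bond C9-C1. Si3 now bears O8 in the place of C9. O8 links Si3 to C1, and C1 bears two oxygens and the methylene end C9.

Barriers from the reactant at its lowest located minimum, in electronic energy, in the gas phase, on geometries optimised at B3LYP-D3(BJ)/def2-SVP. This step's barrier reads 40.4 kcal/mol at B3LYP-D3(BJ)/def2-SVP and 36.8 kcal/mol at ωB97M-V/def2-TZVP, a move by -3.6 kcal/mol. Its class, 83 steps computed alike, has a median of -3.5 kcal/mol for that change, with eight of ten from -4.1 kcal/mol to -2.8 kcal/mol: this step lies inside that span. For a next step of this class computed alike: add the class's median to the barrier at B3LYP-D3(BJ)/def2-SVP and allow for 0.7 kcal/mol: in eight of ten or more of these steps the sum lay that near the barrier at ωB97M-V/def2-TZVP. This step's own sum, 36.9 kcal/mol, misses its barrier at ωB97M-V/def2-TZVP by 0.1 kcal/mol: within the allowance; taken as it is, the barrier at B3LYP-D3(BJ)/def2-SVP misses that at ωB97M-V/def2-TZVP by 3.6 kcal/mol; this step is one of the 83 steps counted.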